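The ring of atoms in which the bonds change holds six atoms at the saddle point, and the reaction as drawn names them: `c1ccc(/[CH:4]=[CH:8]/[CH2:7][O:2][C:1]#[N:5])cc1>>c1ccc([C@H:4]([N:5]=[C:1]=[O:2])[CH:8]=[CH2:7])cc1`. The step drawn here, read from left to right, is a [3,3]-sigmatropic rearrangement of an allylic cyanate or thiocyanate to an isocyanate or isothiocyanate. The reactant, `[N:5]#[C:1][O:2][CH2:7]/[CH:8]=[CH:4]/c1ccccc1`, is an allylic cyanate, and the product, `[CH2:7]=[CH:8][C@@H:4]([N:5]=[C:1]=[O:2])c1ccccc1`, is an allylic isocyanate; the two are isomers, and neither carries a formal charge. The six reacting atoms are N5, C1, O2, C7, C8 and C4. In the reactant they stand as an open chain in that sequence. N5 is the terminal nitrogen of the cyano group and is joined to C1 by a triple bond. C1 is joined to O2, and O2 is joined to the methylene carbon C7. C7 is joined to C8, and C8 is joined to C4 by a double bond, drawn trans. The ends of this chain are N5 and C4, and the new bond N5-C4 forms between them. At the middle of the chain, O2-C7 breaks. One bond thus forms and one breaks, and four others change their order. C1-O2 rises to a double bond, and C7-C8 rises to a double bond. N5-C1 drops to a double bond, and C8-C4 drops to a single bond. The alkene of the reactant joins C4 and C8; the alkene of the product joins C8 and C7. The phenyl group stands on C4 in the reactant and in the product alike. C4 also carries one hydrogen, C8 carries one hydrogen, and C7 carries two hydrogens, and no further group stands on these three carbons. In the product C4 bears four different groups: the phenyl group, a hydrogen, the nitrogen N5 of the isocyanate group, and the vinyl group made up of C8 and C7. The configuration at C4 is defined in the drawn product. C7 is now the terminal methylene of the vinyl group, and O2 is the terminal oxygen of the isocyanate group, joined to C1 alone. A bond's progress is the share made of its change in Wiberg bond order from end to end of the path; the energies, electronic, in the gas phase, at B3LYP-D3(BJ)/def2-SVP, count from the minimum at the reactant end of the path. This step's barrier is 13.0 kcal/mol and its reaction energy -25.5 kcal/mol. At the saddle point N5-C4 measures 2.52 Å (bond order 0.15) and O2-C7 measures 2.10 Å (bond order 0.29). 40%: so far, on the mean, the two forming and breaking bonds have come at the saddle point; over 162 steps of the class, computed alike, the median is 38%, and the middle eight tenths run from 34% to 41%: this step lies at the upper edge of that span. Of these steps the half with a reaction energy of -29.8 kcal/mol or under has its saddle points at a median of 36%, the other half at 40%: in this class the bonds have come less far at the saddle points of the more downhill steps; this step is of the less downhill half. Beside two other classes computed alike, from the most downhill on, each with its median reaction energy and the median of how far the bonds have come at its saddle points: 273 steps of the kind a 1,3-dipolar cycloaddition of a nitrile imine to an alkene: -56.0 kcal/mol, 23%; this step's own class, 162 steps: -29.8 kcal/mol, 38%; 408 steps of the kind a cheletropic loss of sulfur dioxide from a 3-sulfolene to a diene: +1.1 kcal/mol, 54%. At the more reliable ωB97M-V/def2-TZVP the median reaction energy for the cheletropic loss of sulfur dioxide from a 3-sulfolene to a diene would be about +14 kcal/mol in place of +1.1 kcal/mol.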